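`C[Si:8](C)(C)[N:9](c1cccc(F)c1)[CH:4]=[O:3]>>C[Si:8](C)(C)[O:3]/[CH:4]=[N:9]/c1cccc(F)c1`

`C[Si:8](C)(C)[N:9](c1ccc(C#N)cc1)[CH:4]=[O:3]>>C[Si:8](C)(C)[O:3]/[CH:4]=[N:9]/c1ccc(C#N)cc1`

Taken from left to right as drawn, each of the two reactions is a 1,3-shift of a silyl group from nitrogen to oxygen.

In both the 3-fluorophenyl member and the 4-cyanophenyl member the same four atoms carry the change: the silicon Si8 of a trimethylsilyl group, the nitrogen N9, the formyl carbon C4 and the oxygen O3. Each side of each reaction holds a single molecule. On the left-hand side N9 bears three groups: the trimethylsilyl group through Si8, the formyl group through C4, and an aryl ring. O3 is bound to C4 alone, by a double bond. On the right-hand side the trimethylsilyl group stands on O3, which links Si8 to C4, and N9 bears only C4 and the aryl ring. Si8-O3 is a new bond, and Si8-N9 is lost. C4-O3 drops to a single bond, and N9-C4 rises to a double bond. The one group that is changed is the aryl group on N9: 3-fluorophenyl in the 3-fluorophenyl member, 4-cyanophenyl in the 4-cyanophenyl member. On both sides this group sits directly on N9, an atom whose bonds change. Within the ring, the fluorine of the 3-fluorophenyl member stands meta to the carbon attached to N9, and the cyano group of the 4-cyanophenyl member stands para to that carbon, each away from the four atoms named.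

The reaction energies compared are electronic ones, for the gas phase; the four numbers rest on the structures optimised at B3LYP-D3(BJ)/def2-SVP; a difference of 1.0 kcal/mol or less is too close to call; above that, the lower reaction energy is the more negative or less positive one; both reaction energies are defined alike: the difference between the reactant and the product, each at its lowest located minimum, with the left-hand side subtracted. At B3LYP/def2-SVP the 3-fluorophenyl member shows a reaction energy of -1.7 kcal/mol, the 4-cyanophenyl member one of -2.8 kcal/mol: a difference of 1.1 kcal/mol, and the 4-cyanophenyl member lies lower. For the reaction energy at B3LYP-D3(BJ)/def2-SVP the calculation returns 2.0 kcal/mol for the 3-fluorophenyl member and 0.9 kcal/mol for the 4-cyanophenyl member; the 4-cyanophenyl member's reaction energy is the lower of the two, by 1.1 kcal/mol. Run the 4-cyanophenyl member's reaction forwards and the 3-fluorophenyl member's backwards, on paper: the energy of that exchange is the 4-cyanophenyl member's reaction energy less the 3-fluorophenyl member's. As the level changes, the 3-fluorophenyl member's reaction energy shifts by +3.7 kcal/mol, the 4-cyanophenyl member's by +3.7 kcal/mol; the difference is -1.1 kcal/mol both times: unchanged to the tenth. For 244 counted pairs from 171 reactions of the class, the median sizes are 1.9 kcal/mol for the shift of a reaction energy and 0.2 kcal/mol for the change of a difference; in eight pairs out of ten the change stays at 0.5 kcal/mol or less; a lower member can be named at B3LYP/def2-SVP in 115 pairs: at B3LYP-D3(BJ)/def2-SVP the same member is lower in 104, the other in none, and the call is too close in 11; the pairs counted for the class include this pair. Looking ahead to the next pair of this class, the difference at B3LYP-D3(BJ)/def2-SVP can be put equal to the one at B3LYP/def2-SVP, a rule that is off by 0.5 kcal/mol or less eight times out of ten; the ranking is kept in 104 of 115 ranked pairs; single reaction energies are shifted at least twice as much, 1.9 kcal/mol against 0.2 kcal/mol in the median; the counts compare one setting with the other and give no verdict on either level. In this pair the difference is the same to the tenth at both settings, within the rule's 0.5 kcal/mol; the 4-cyanophenyl member stays the lower member, at B3LYP/def2-SVP and at B3LYP-D3(BJ)/def2-SVP.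

How often such an estimate holds was counted on some computed cases of the class; for further cases it may hold less often.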